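`c1coc([C:9]([O:2][CH2:6][CH:7]=[CH2:5])=[S:8])c1`

The ring of atoms in which the bonds change has six members, S8, C9, O2, C6, C7 and C5, in the reaction `c1coc([C:9]([O:2][CH2:6][CH:7]=[CH2:5])=[S:8])c1>>c1coc([C:9](=[O:2])[S:8][CH2:5][CH:7]=[CH2:6])c1`. At the saddle point these six atoms lie roughly as in the boat form of cyclohexane. The reactant is the sulfur analogue of an allyl furoate: C9 bears a double bond to S8, a single bond to O2 and a furan ring, joined through the ring carbon next to the furan oxygen. O2 carries the allyl chain, in which the methylene carbon C6 is bonded to the methine carbon C7, and C7 is double-bonded to the terminal methylene carbon C5. S8 and C5 are the two atoms of the ring that are unbonded in the reactant. The new bond S8-C5 forms and O2-C6 breaks. In the same step, C9-O2 rises to a double bond and S8-C9 drops to a single bond, and C6-C7 rises to a double bond and C7-C5 drops to a single bond. The product is a thiol ester of the furan carboxylic acid: C9 is now a carbonyl carbon, S8 bears the allyl chain through C5, and C6 is a terminal methylene carbon.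

We have computed 31 reactions of this reaction's class ourselves and counted them into a card (the numbers of one class's reactions, counted together); as drawn, each of them is a [3,3] rearrangement of an O-allylic thiono compound to the S-allylic thiolo compound, drawn as one step; all of them start from an O-allylic S-methyl xanthate, N,N-dimethylthionocarbamate, O-methyl thionocarbonate or thionoacetate whose allyl part bears one group, an aromatic ring, on the middle carbon, an O-allyl S-aryl xanthate, or an O-allyl thionoester with an aromatic ring on the thiocarbonyl carbon; where a reaction has more than one path, the card counts the one that passes through a boat-shaped saddle point. A barrier counts from the minimum at the reactant end of the path; all energies are electronic, at ωB97M-V/def2-TZVP//B3LYP-D3(BJ)/def2-SVP in the gas phase. On the card the middle eight tenths of the barriers run from 27.4 kcal/mol to 32.3 kcal/mol, around a median of 29.6 kcal/mol. As an estimate for a member left out, the median of the others has a mean absolute error of 1.4 kcal/mol; for 61% of the members it lies within two kcal/mol. The other members' median gives this reaction 29.5 kcal/mol. 32.4 kcal/mol is the barrier from this reaction's own calculation. Among the card's barriers this one lies at the upper edge of the span that holds eight of ten, within 0.1 kcal/mol of that end. The estimate came out 2.9 kcal/mol too low, a miss larger than the card's mean error of 1.4 kcal/mol. At the saddle point, the card has S8-C5 between 2.49 Å and 2.61 Å in eight of ten reactions and estimates 2.54 Å; calculated: 2.55 Å; the card has O2-C6 between 1.84 Å and 1.91 Å in eight of ten reactions and estimates 1.89 Å; calculated: 1.90 Å.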